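`CCOc1cccc([C:1]#[N+:9][S-:5])c1.C[CH:2]=[CH2:8]`

Let us begin with what the drawing gives us. C1 carries an aromatic ring with an ethoxy group on it, and it is triply bonded to N9. N9 bears the formal positive charge, and S5 on N9 bears the formal negative one. On the other partner, C2 carries a methyl group and is doubly bonded to C8, the methylene end. We write the step out: `CCOc1cccc([C:1]#[N+:9][S-:5])c1.C[CH:2]=[CH2:8]>>CCOc1cccc([C:1]2=[N:9][S:5][C@H:2](C)[CH2:8]2)c1`. The step drawn here, read from left to right, is a 1,3-dipolar cycloaddition of a nitrile sulfide to an alkene. Two bonds form, C1-C8 and S5-C2, while C8-C2 drops to a single bond and C1-N9 drops to a double bond. The product is drawn with a five-membered ring.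

How high should the climb be, judging from the structures alone? The forecaster reasoned that the dipole was a high-energy and poorly stabilized species. It thought the large lone pair on sulfur would engage the alkene easily. The forecaster expected bending the dipole to come cheaply. The forecaster thought propene gave no strong electronic push. It expected the ethoxy-bearing ring to delocalize the dipole slightly and raise the barrier marginally. For the whole reaction, the forecaster reasoned that two strong sigma bonds would replace one pi bond and the weak pi bonding of the dipole. It expected the charge separation to be quenched in the neutral ring and the step to be strongly exothermic.

Now we need a convention: what follows is electronic energy at ωB97M-V/def2-TZVP on geometries from B3LYP-D3(BJ)/def2-SVP in the gas phase wherever nothing else is named, with each barrier counted from the separated molecules. For the saddle point we have a barrier of 10.8 kcal/mol in electronic energy above the separated molecules at ωB97M-V/def2-TZVP//B3LYP-D3(BJ)/def2-SVP in the gas phase. The blind forecast of 14.0 kcal/mol for the barrier in electronic energy above the separated molecules at ωB97M-V/def2-TZVP//B3LYP-D3(BJ)/def2-SVP in the gas phase came out 3.2 kcal/mol too high.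

Let us walk through the kinds of energy. Zero-point energy comes next, and with it we have a barrier of 11.9 kcal/mol in electronic energy with zero-point energy above the separated molecules at ωB97M-V/def2-TZVP//B3LYP-D3(BJ)/def2-SVP in the gas phase. The enthalpy of activation is the enthalpy difference between the transition state and the starting point, which takes in the zero-point energy and the thermal energy of the vibrations, rotations and translations. On that footing we arrive at a barrier of 11.3 kcal/mol in enthalpy above the separated molecules at ωB97M-V/def2-TZVP//B3LYP-D3(BJ)/def2-SVP in the gas phase. Free energy is the next kind, and here we find a barrier of 24.0 kcal/mol in free energy (harmonic, 1 atm) above the separated molecules at ωB97M-V/def2-TZVP//B3LYP-D3(BJ)/def2-SVP in the gas phase. Grimme's treatment of the low modes brings a barrier of 24.8 kcal/mol in free energy (low modes after Grimme, 1 atm) above the separated molecules at ωB97M-V/def2-TZVP//B3LYP-D3(BJ)/def2-SVP in the gas phase. Changing the standard state gives a barrier of 22.1 kcal/mol in free energy (harmonic, 1 M) above the separated molecules at ωB97M-V/def2-TZVP//B3LYP-D3(BJ)/def2-SVP in the gas phase. The same change, with the low modes treated after Grimme, gives a barrier of 22.9 kcal/mol in free energy (low modes after Grimme, 1 M) above the separated molecules at ωB97M-V/def2-TZVP//B3LYP-D3(BJ)/def2-SVP in the gas phase.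

So far every count has begun at the separated molecules. Where else can we start? The two partners also form a complex, and that minimum stands at the reactant end of the path. From there we get a barrier of 16.2 kcal/mol in electronic energy above the complex of the two partners at ωB97M-V/def2-TZVP//B3LYP-D3(BJ)/def2-SVP in the gas phase. Its counterpart with Grimme's low modes is a barrier of 17.4 kcal/mol in free energy (low modes after Grimme, 1 atm) above the complex of the two partners at ωB97M-V/def2-TZVP//B3LYP-D3(BJ)/def2-SVP in the gas phase. Counted from the complex of the two partners the barrier in electronic energy at B3LYP-D3(BJ)/def2-SVP in the gas phase is 7.3 kcal/mol higher than counted from the separated molecules. One caution: in a basis of this size each partner borrows the other's basis functions once the two are close, which lowers the complex and the transition state by a few kcal/mol against the separated molecules (basis-set superposition).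

Where does the step lead? We find a reaction energy in electronic energy between the minima at the two ends of the path at ωB97M-V/def2-TZVP//B3LYP-D3(BJ)/def2-SVP in the gas phase that comes to -45.2 kcal/mol. Beside it stands a reaction energy in electronic energy between the minima at the two ends of the path at B3LYP-D3(BJ)/def2-SVP in the gas phase that comes to -36.1 kcal/mol. We also have a reaction energy in electronic energy between the separate, relaxed molecules of the two sides at ωB97M-V/def2-TZVP//B3LYP-D3(BJ)/def2-SVP in the gas phase that comes to -51.7 kcal/mol. On the energy of the whole reaction, the blind forecast of -58.0 kcal/mol for the reaction energy in electronic energy between the separate, relaxed molecules of the two sides at ωB97M-V/def2-TZVP//B3LYP-D3(BJ)/def2-SVP in the gas phase came out 6.3 kcal/mol too low.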